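`CO[C:7](=[CH2:4])[O:6][CH2:5][C:9]#[C:1]c1ccc(C#N)cc1>>CO[C:7]([CH2:4][C:1](c1ccc(C#N)cc1)=[C:9]=[CH2:5])=[O:6]`

`CO[C:7](=[CH2:4])[O:6][CH2:5][C:9]#[C:1]c1cccc(C#N)c1>>CO[C:7]([CH2:4][C:1](c1cccc(C#N)c1)=[C:9]=[CH2:5])=[O:6]`

Each of the two reactions drawn here, read from left to right, is a propargyl Claisen-type [3,3]-sigmatropic rearrangement to an allene.

The single change between the two structures is the place of the cyano group on the phenyl ring: the 4-cyanophenyl member carries it para to the ring carbon bonded to C1, the 3-cyanophenyl member meta to that carbon. The rest of the drawing is common to both members, and so is the account of the bonds. Each reactant is a ketene acetal: the methylene carbon C4 is doubly bonded to C7, and C7 bears a methoxy group and O6. O6 is bonded to the methylene carbon C5, and C5 to the alkyne carbon C9. C9-C1 is the triple bond, and C1 bears the aryl ring. The reacting atoms are C4, C7, O6, C5, C9 and C1, and at the transition state they form a ring of six atoms. C4-C1 forms and O6-C5 breaks. C7-O6 rises to a double bond, C4-C7 drops to a single bond, C5-C9 rises to a double bond, and the triple bond C9-C1 becomes a double bond. C1 gains a bond, and the ring carbon attached to it stands next to that reacting atom. The cyano group sits further off, on a ring carbon three ring bonds from that attachment point in the 4-cyanophenyl member and two ring bonds from it in the 3-cyanophenyl member. Each product is a methyl ester with C7 as its carbonyl carbon and O6 as its carbonyl oxygen. The methylene carbon C4 links C7 to C1, and C1, C9 and C5 make up an allene that ends in a methylene group at C5, with the aryl ring on C1.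

No lower barrier is named where the two lie within 1.0 kcal/mol; the level B3LYP-D3(BJ)/def2-SVP and the gas phase apply to every barrier here; both kinds of energy are computed on one set of geometries, optimised at B3LYP-D3(BJ)/def2-SVP, with the harmonic frequencies from there; the two barriers have the same kind of zero: the reactant at its lowest located minimum; to get the zero-point-corrected energy, the harmonic vibrations' zero-point energy is added to the electronic energy.

The barriers in electronic energy are 22.4 kcal/mol for the 4-cyanophenyl member and 20.6 kcal/mol for the 3-cyanophenyl member, a gap of 1.8 kcal/mol with the 3-cyanophenyl member as the lower.

The 4-cyanophenyl member comes to a barrier of 20.7 kcal/mol in the zero-point-corrected energy, the 3-cyanophenyl member to one of 19.1 kcal/mol; between the two lies a gap of 1.6 kcal/mol, the 3-cyanophenyl member being the lower.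

With the change of the kind of energy the 4-cyanophenyl member's barrier moves by -1.7 kcal/mol and the 3-cyanophenyl member's by -1.5 kcal/mol: the gap (the 3-cyanophenyl member's barrier less the 4-cyanophenyl member's) goes from -1.8 kcal/mol to -1.6 kcal/mol and so moves by 0.2 kcal/mol.

Over 100 counted pairs, made of 73 reactions of this class, barriers move by 2.0 kcal/mol in the median, gaps by 0.2 kcal/mol, each taken without its sign; in eight of ten pairs the gap moves by 0.4 kcal/mol at most; taken over the 77 pairs whose gap is called in electronic energy: the same order in the zero-point-corrected energy in 76, the other order in none, too close to call in 1; this pair is one of those counted.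

Turning to a further pair of the class, the gap in the zero-point-corrected energy is usually found within 0.4 kcal/mol of the gap in electronic energy; against a gap's 0.2 kcal/mol, a barrier's own median move is 2.0 kcal/mol: twice as much or more; these numbers are on the change of the kind of energy alone, not on how true the harmonic treatment is.

With 0.2 kcal/mol, the move of this pair's gap lies within the allowance of 0.4 kcal/mol; the pair's order holds: the 3-cyanophenyl member has the lower barrier in electronic energy and in the zero-point-corrected energy.

How often such an estimate holds was counted on some computed cases of the class; for further cases it may hold less often.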